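Question: which bonds change in the step `CC(=O)[N-:2][N+:4](C)=[CH2:1].C=CC[CH:5]=[CH2:9]>>C=CC[C@H:5]1[CH2:1][N:4](C)[N:2](C(C)=O)[CH2:9]1`, and what does the calculation give for its barrier?

As drawn, from left to right, this step is a 1,3-dipolar cycloaddition of an azomethine imine to an alkene.

In `[CH2:1]=[N+:4](C)[N-:2]C(C)=O`, an acetyl group sits on N2, which carries the formal negative charge, and a methyl group sits on N4, which carries the formal positive charge. N4 is joined to N2 by a single bond and to the methylene end C1 by a double bond. In `C=CC[CH:5]=[CH2:9]`, the reacting double bond is C5-C9: C9 is a methylene end, and C5 bears one hydrogen and an allyl group. Two bonds form: C1-C5 joins the methylene end of the azomethine imine to the allyl-bearing carbon, and N2-C9 joins the acetyl-bearing nitrogen to the methylene end C9. C1-N4 drops to a single bond, and C5-C9 drops to a single bond. Neither nitrogen carries a formal charge in `C=CC[C@H:5]1[CH2:1][N:4](C)[N:2](C(C)=O)[CH2:9]1`. That product has a five-membered ring made up of N2, N4, C1, C5 and C9, in which C5 stands between C1 and C9.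

Every barrier is taken from the separated molecules; no structure was relaxed in a solvent model: each such model acts on the gas-phase geometries as they are; one level serves throughout, B3LYP-D3(BJ)/def2-SVP, and the energies are electronic.

For this step the calculation gives a barrier of 7.8 kcal/mol in the gas phase and of 9.3 kcal/mol in a conductor-like polarizable continuum model of acetonitrile; the shift with the change of medium is +1.5 kcal/mol.

In the class as counted, 221 steps, eight of ten shifts lie from +1.4 kcal/mol to +5.1 kcal/mol, around a median of +3.0 kcal/mol; this step is one of the counted; it lies within that span.

When a further step of the class is taken up, add 3.0 kcal/mol to the value in the gas phase, and the result estimates that step's barrier in the conductor-like model of acetonitrile, the margin being 2.1 kcal/mol, the farthest that the span runs from its median; the margin takes up the spread of the shift: how near a continuum model comes to a real solvent is another matter; the margin of this class is larger than half of its median shift (2.1 kcal/mol against 3.0 kcal/mol): in eight of ten counted steps the barrier shifts the same way, by +1.4 kcal/mol at one end and +5.1 kcal/mol at the other.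

For the step at hand, 7.8 kcal/mol plus 3.0 kcal/mol gives 10.8 kcal/mol; the barrier computed in the conductor-like model of acetonitrile is 9.3 kcal/mol, so that 1.5 kcal/mol lies between the two, inside the margin; the barrier in the gas phase, left as it is, lies just as far from the value computed in the conductor-like model of acetonitrile, 1.5 kcal/mol.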